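`C[C:9]#[N+:7][S-:6].C[C:5](C)=[CH:8]CC#N`

Two reactions, one change, class: the group on C9 is methyl in one and hydrogen in the other. Take the methyl member, `C[C:9]#[N+:7][S-:6].C[C:5](C)=[CH:8]CC#N>>C[C:9]1=[N:7][S:6][C@H:8](CC#N)[C:5]1(C)C`, and the hydrogen member, `[CH:9]#[N+:7][S-:6].C[C:5](C)=[CH:8]CC#N>>C[C:5]1(C)[CH:9]=[N:7][S:6][C@@H:8]1CC#N`. Read the drawings with me. The partner that varies is a chain of C9, N7 and S6, with a formal positive charge on N7 and a formal negative charge on S6. The other partner, `C[C:5](C)=[CH:8]CC#N`, is the same in both reactions: C5 carries two methyl groups, C8 carries the arm that ends in the cyano group, and a double bond joins C5 to C8. What must happen? C9-C5 forms and S6-C8 forms, C5-C8 drops to a single bond, and C9-N7, drawn triple on the left, is drawn double on the right. Count the atoms of the new ring in the product and you get a five-membered ring.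

Where does the changed group sit, then? Right on C9, an atom that gains a bond. You now have three questions. What does the group do to the barrier? What does it do to C9-C5, the bond at its own carbon? And what happens at the other end, at S6-C8?

We need a convention for the energies. Energies are given in electronic energy at ωB97M-V/def2-TZVP//B3LYP-D3(BJ)/def2-SVP in the gas phase, unless something else is named, and a barrier is counted from the separated molecules. What about the barrier? In the calculation, going from the hydrogen member to the methyl member raises the barrier in electronic energy above the separated molecules at ωB97M-V/def2-TZVP//B3LYP-D3(BJ)/def2-SVP in the gas phase by 1.6 kcal/mol, from 10.6 kcal/mol to 12.2 kcal/mol.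

Turn to the two transition states and begin at the carbon that carries the group. How long is the forming bond there? The optimised structures tell you that C9-C5 at the transition state of the methyl member, 2.25 Å, is longer than that bond at the transition state of the hydrogen member, 2.21 Å. Now go to the sulfur end of the partner, where you find that S6-C8 at the transition state of the methyl member, 2.69 Å, is shorter than that bond at the transition state of the hydrogen member, 2.83 Å.

How far have the bonds come in each member? The bond orders are of Wiberg's kind, in the IAO basis, at B3LYP-D3(BJ)/def2-SVP. Computed over both new bonds, the mean share of their change in bond order that the two forming bonds have made at the transition state of the hydrogen member, 27%, and that at the transition state of the methyl member, 29%, are about the same. As for where on the path these saddle points stand, the transition state is early in both members. How evenly do the two bonds change? Here the synchronicity at the transition state of the methyl member, 0.97, is larger than that at the transition state of the hydrogen member, 0.91. Where does each step end? For the step as a whole, the reaction energy in electronic energy between the separate, relaxed molecules of the two sides at ωB97M-V/def2-TZVP//B3LYP-D3(BJ)/def2-SVP in the gas phase for the hydrogen member, -52.1 kcal/mol, is lower than that for the methyl member, -49.2 kcal/mol. You can also look at the barrier with the method used for the geometries: the barrier in electronic energy above the separated molecules at B3LYP-D3(BJ)/def2-SVP in the gas phase for the methyl member, 7.2 kcal/mol, is higher than that for the hydrogen member, 5.8 kcal/mol.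

Now, how does the barrier go with the S6-C8 distance at the transition state? In this pair the lower barrier in electronic energy above the separated molecules at ωB97M-V/def2-TZVP//B3LYP-D3(BJ)/def2-SVP in the gas phase goes with the longer S6-C8 distance at the transition state.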